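Which atoms make up the ring in which the bonds change? The step is drawn as `N[C:7](N)=[C:6](N)N[CH:4]=O>>N[CH:7](N)[C@:6]1(N)N[C:4]1=O`. The class of this step gathers steps that start from one molecule, drawn from a public data set and recomputed at one level, in each of which, as here, a carbon-carbon bond forms, a carbon-hydrogen bond forms, a carbon-hydrogen bond breaks and a carbon-carbon double bond becomes a single bond. Of a structure only the changing bonds, and which of them have an atom in common, decide on membership; 9 non-hydrogen atoms is the largest member's size.

What is the starting molecule? It is an open chain built around the carbon-carbon double bond between C6 and C7. C7 carries two amino groups. C6 carries one amino group and a nitrogen that bears one hydrogen. That nitrogen is also bonded to the formyl carbon C4, which bears a double-bonded oxygen and the hydrogen H4. C4 and C6 are therefore joined through this one nitrogen, and no direct bond links them.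

Which bonds make up the ring? At the saddle point the reacting atoms C4, H4, C7 and C6 form a ring of four atoms. Each side of that ring is a bond that changes: C4-H4 breaks, C7-H4 forms, C6-C4 forms, and C6-C7 drops to a single bond.

What is new in the product? The drawing now has a three-membered ring made of C4, C6 and the nitrogen between them. C4 is a ring carbonyl carbon and bears no hydrogen. C6 is a stereocentre with four different neighbours: its amino group, the ring nitrogen, C4 and C7. C7 now bears the former H4 beside its two amino groups.

B3LYP-D3(BJ)/def2-SVP for energies, geometries and harmonic frequencies alike, an ideal gas at 298.15 K and 1 atm; in this class one molecule passes through the saddle point, and barriers count from the minimum at the reactant end of the path.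

A free energy of activation holds more than the electronic barrier: the changes in zero-point energy and thermal enthalpy, and the entropy change times minus the temperature.

This step's barrier: 89.7 kcal/mol in electronic energy, 85.8 kcal/mol in free energy; the correction is -3.9 kcal/mol.

Over 53 counted steps of the class: a median correction of -3.0 kcal/mol, -4.1 kcal/mol to -1.1 kcal/mol for four in five; this step's correction lies inside that range.

For a further step of the class: its electronic barrier less 3.0 kcal/mol, margin 1.9 kcal/mol: enough in at least four of five counted steps.

On this step the rule predicts 86.7 kcal/mol, the calculation finds 85.8 kcal/mol, 0.9 kcal/mol away, inside the margin.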